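`COC(=O)[c:6]1[n:2][n:7][cH:9][n:11][n:5]1.CO[C:1]#[CH:10]`

Bonds to make: C6-C1 and C9-C10, and no bond is drawn as breaking, in `COC(=O)[c:6]1[n:2][n:7][cH:9][n:11][n:5]1.CO[C:1]#[CH:10]>>COC(=O)[C@@:6]12[N:2]=[N:7][C@@H:9]([N:11]=[N:5]1)[CH:10]=[C:1]2OC`. The step drawn here, read from left to right, is a Diels-Alder reaction of an azine with an alkyne. The azine is a six-membered ring of four nitrogens and two carbons, running C6, N2, N7, C9, N11, N5 and back to C6. C6 bears a methyl ester group and C9 bears a hydrogen. The alkyne has a carbon-carbon triple bond between C1 and C10, with a methoxy group on C1 and a hydrogen on C10. The ester-bearing C6 bonds to the methoxy-bearing C1, and the hydrogen-bearing C9 bonds to the hydrogen-bearing C10. In the azine ring, C6-N2, C6-N5, N7-C9 and N11-C9 each drops to a single bond, while N2-N7 and N5-N11 each rises to a double bond. C1-C10 drops to a double bond. New in the product is a bicyclic skeleton: C6 and C9 are bridgeheads linked by three two-atom bridges, N2-N7, N5-N11 and C1-C10. C6 now bears the ester group, N2, N5 and C1; C9 bears its hydrogen, N7, N11 and C10. Both barriers start from the separated molecules; B3LYP-D3(BJ)/def2-SVP, gas phase, is the level of geometries, harmonic frequencies and energies alike; in this class two molecules meet at the saddle point. Vibrations keep half a quantum each even at absolute zero: the zero-point energy; its change on the way to the saddle point goes into the barrier. This step's correction, +1.1 kcal/mol, is the barrier with zero-point energy, 6.5 kcal/mol, less the electronic barrier, 5.4 kcal/mol. With 182 of the class's steps counted the median correction is +1.1 kcal/mol; four in five range from +0.8 kcal/mol to +1.5 kcal/mol; the step told here lies inside that range. For a further step of the class: its electronic barrier plus 1.1 kcal/mol, margin 0.4 kcal/mol: enough in at least four of five counted steps. Here: 6.5 kcal/mol by the sum, 6.5 kcal/mol by the calculation: 0.0 kcal/mol apart, inside the margin.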